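`[BH3-:4][NH3+:8].C[C:2](C)=[N:3]c1ccoc1>>[BH2:4][NH2:8].C[CH:2](C)[NH:3]c1ccoc1`

`[BH3-:4][NH3+:8].C[C:2](C)=[N:3]c1cccc(F)c1>>[BH2:4][NH2:8].C[CH:2](C)[NH:3]c1cccc(F)c1`

The pair shown is made of two reactions of a single class: from left to right as drawn, a transfer of two hydrogens from an amine borane to an imine each time.

The amine borane on the left-hand side is the same in the 3-furyl member and the 3-fluorophenyl member, and so is the molecule on the right-hand side that holds B4 and N8; the bond changes are also the same. On the left-hand side, the amine borane has H4 on B4 and H8 on N8, with a formal negative charge on B4 and a formal positive charge on N8. Beside it stands an imine whose C2 bears two methyl groups and is double-bonded to N3. On the right-hand side, B4 and N8 are joined in a neutral molecule that carries neither H4 nor H8, and beside it stands a secondary amine. In each member, H8-N3 and H4-C2 form, while H8-N8 and B4-H4 break. C2-N3 drops to a single bond. The changed group is the ring on N3, an atom whose bonds change, on both sides: a 3-furyl group in the 3-furyl member, a 3-fluorophenyl group in the 3-fluorophenyl member. In the five-membered ring, the oxygen is one ring carbon away from the carbon bonded to N3; in the six-membered ring, the fluorine is one ring carbon away from that carbon.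

The level B3LYP-D3(BJ)/def2-SVP and the gas phase are common to the four reaction energies; neither kind of energy has structures of its own: structures and harmonic frequencies are those of B3LYP-D3(BJ)/def2-SVP; one definition serves both members: right-hand side less left-hand side, taken between the separate, relaxed molecules of the two sides; lower means more negative or less positive, and a lower member is named only where the two differ by more than 1.0 kcal/mol; the conditions behind a free energy are an ideal gas at 1 atm for each molecule, and 298.15 K. Taken in electronic energy, the reaction energy is -27.4 kcal/mol in the 3-furyl member's case and -29.6 kcal/mol in the 3-fluorophenyl member's; the 3-fluorophenyl member's reaction energy is the lower of the two, by 2.2 kcal/mol. In free energy, -25.3 kcal/mol is computed as the reaction energy of the 3-furyl member, -26.7 kcal/mol as that of the 3-fluorophenyl member: the 3-fluorophenyl member is lower in reaction energy by 1.4 kcal/mol. The 3-fluorophenyl member's reaction energy less the 3-furyl member's equals the energy of an exchange on paper, in which the 3-fluorophenyl member's reaction runs forwards and the 3-furyl member's backwards. The shifts from electronic energy to free energy are +2.1 kcal/mol (the 3-furyl member) and +2.9 kcal/mol (the 3-fluorophenyl member): the difference goes from -2.2 kcal/mol to -1.4 kcal/mol, a change of 0.8 kcal/mol. For this class the count runs over 151 pairs, which draw on 125 reactions: a reaction energy shifts by 2.0 kcal/mol in the median, a difference by 0.4 kcal/mol (sizes only); eight in ten differences change by 0.8 kcal/mol at most; ranking is possible in electronic energy for 95 pairs: in free energy the ranking comes out the same in 83, opposite in none, too close to call in 12; this pair was itself counted. Looking ahead to the next pair of this class, the difference in electronic energy is kept as the estimate in free energy, with 0.8 kcal/mol either way covering eight cases out of ten; the ranking is kept in 83 of 95 ranked pairs; for a single reaction energy the median shift is 2.0 kcal/mol, two times the difference's 0.4 kcal/mol or more; what is measured is the change of the kind of energy, not the error of the harmonic treatment. This pair: a change of 0.8 kcal/mol in the difference, within the 0.8 kcal/mol that covers eight pairs in ten; the 3-fluorophenyl member stays the lower member, in electronic energy and in free energy.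

How often such an estimate holds was counted on some computed cases of the class; for further cases it may hold less often.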